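We have on the board an O-formyl derivative of an N-hydroxy imidate: a methyl-bearing carbon doubly bonded to a nitrogen that bears a hydroxyl group, and singly bonded to an oxygen that carries a formyl group.

`C/[C:3](=[N:7]/O)[O:8][CH:6]=O>>C[C:3]([N:7](O)[CH:6]=O)=[O:8]`

The formyl group leaves the oxygen and ends on the nitrogen. N7-C6 forms and C6-O8 breaks, through a ring of four atoms.

Bond by bond, the Wiberg order (IAO basis, at B3LYP-D3(BJ)/def2-SVP) at the reactant end of the path, then at the transition state, then at the product end: N7-C6 0.02, 0.17, 1.12; C6-O8 1.04, 0.26, 0.03; C3-O8 0.92, 1.22, 1.72; N7-C3 1.81, 1.34, 1.09.

C6 is the formyl carbon, held in the drawing by the ester oxygen O8, while N7 is the imine nitrogen next to the hydroxyl group, and at the transition state C6-O8, which breaks, has gone through 77% of its change in bond order, the most among the bonds that form or break, and N7-C6, which forms, through 14%, the least.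

The synchronicity at the transition state is 0.30: it is counted only over the bonds that form or break (N7-C6 and C6-O8), not over those that only change their order, and 1 would mean that all of them have gone through the same share of their change in bond order.

Atom by atom, the IAO charge, at B3LYP-D3(BJ)/def2-SVP, in e at the reactant end of the path, the transition state, the product end: C6 0.40, 0.35, 0.31; O8 -0.34, -0.53, -0.44; C3 0.27, 0.34, 0.42; N7 -0.09, -0.15, 0.00.

O8 is the oxygen that bridges the formyl carbon and the methyl-bearing carbon C3 on the left of the arrow, and it is the carbonyl oxygen of the acetyl group on the right; among the labelled atoms O8 has become more negative by 0.19 e on the way to the transition state, more than any other.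

Signs left aside, there is more charge on the labelled atoms at the transition state than at the reactant end of the path or at the product end.

We stay with O8, where two of the changing bonds end. Added up over the changing bonds that end at one atom, the Wiberg orders at the reactant end of the path, at the transition state and at the product end come to: O8 (C6-O8 and C3-O8): 1.96, 1.48, 1.75, lowest at the transition state.

For the passage of the formyl group from O8 to N7 we have a barrier of 47.6 kcal/mol in electronic energy above the minimum at the reactant end of the path at ωB97M-V/def2-TZVP//B3LYP-D3(BJ)/def2-SVP in the gas phase.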